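`C[C:9](/[CH:6]=[N:2]\N)=[C:8](\C)N`

Two bonds have to be made here: C8-C6 forms and C9-N2 forms. Nothing is broken outright. The price is paid by the two double bonds of the starting material: C8-C9 drops to a single bond, and C6-N2 drops to a single bond as well.

The starting material is `C[C:9](/[CH:6]=[N:2]\N)=[C:8](\C)N`, an open chain in which C8, C9, C6 and N2 stand in a row. C8 carries a methyl group and an amino group, C9 carries a methyl group, and N2 carries an amino group. The product is `C[C@@:9]12[N:2](N)[C@@H:6]1[C@:8]2(C)N`. In it C9 is bonded to N2, C6 and C8, and C6 is bonded to N2, C9 and C8, so two three-membered rings share the bond between C9 and C6. At the saddle point the reacting atoms form a ring of four atoms.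

As a bench chemist reading such a result, I want to know what the climb costs. I also want to know what the quoted value depends on. How does the barrier respond when the energies are taken again at other levels, on the structures already found? And does the reaction energy respond in the same way?

A word on conventions comes before any energy: the level is B3LYP-D3(BJ)/def2-SVP in the gas phase and the energies are given in electronic energy, unless something else is named; a barrier is counted from the minimum at the reactant end of the path.

The shifts come before the barriers themselves. With the dispersion term left off, going from B3LYP-D3(BJ)/def2-SVP to B3LYP/def2-SVP//B3LYP-D3(BJ)/def2-SVP, in electronic energy in the gas phase, moves the barrier, counted from the minimum at the reactant end of the path, by 0.2 kcal/mol, which counts as about the same. For the other level, going from B3LYP-D3(BJ)/def2-SVP to M06-2X/def2-TZVP//B3LYP-D3(BJ)/def2-SVP, in electronic energy in the gas phase, lowers the barrier, counted from the minimum at the reactant end of the path, by 2.2 kcal/mol.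

Now the barriers, in that order of levels: keeping the structures of the saddle point and of the minima on both sides as B3LYP-D3(BJ)/def2-SVP gave them, the barrier in electronic energy above the minimum at the reactant end of the path in the gas phase is 90.5 kcal/mol at B3LYP-D3(BJ)/def2-SVP, 90.3 kcal/mol at B3LYP/def2-SVP and 88.3 kcal/mol at M06-2X/def2-TZVP.

The reaction energies go through the same three levels. At the level of the geometries the calculation gives a reaction energy in electronic energy between the minima at the two ends of the path at B3LYP-D3(BJ)/def2-SVP in the gas phase that comes to 54.2 kcal/mol. Next the calculation gives a reaction energy in electronic energy between the minima at the two ends of the path at B3LYP/def2-SVP//B3LYP-D3(BJ)/def2-SVP in the gas phase that comes to 53.0 kcal/mol. For the remaining level the calculation gives a reaction energy in electronic energy between the minima at the two ends of the path at M06-2X/def2-TZVP//B3LYP-D3(BJ)/def2-SVP in the gas phase that comes to 45.8 kcal/mol.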